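Notes to self on this pair. Read the drawings before anything else. In `C[N+:3](C)([C@@H:8](c1ccc(Br)cc1)[CH:7]=[CH2:6])[O-:4]` N3 carries two methyl groups, the formal plus charge and O4, which has the formal minus. C8 is also bonded to N3, and it bears the 4-bromophenyl ring and the vinyl arm, with C6 as its methylene end. In `CC(C)[C@H:8]([CH:7]=[CH2:6])[N+:3](C)(C)[O-:4]` the same atoms stand in the same places, and C8 bears an isopropyl group in place of the ring.

The step, drawn for the aryl case: `C[N+:3](C)([C@@H:8](c1ccc(Br)cc1)[CH:7]=[CH2:6])[O-:4]>>C[N:3](C)[O:4][CH2:6]/[CH:7]=[CH:8]/c1ccc(Br)cc1`. C6-O4 forms and C8-N3 breaks. C6-C7 drops to a single bond and C7-C8 rises to a double bond. In the product `C[N:3](C)[O:4][CH2:6]/[CH:7]=[CH:8]/c1ccc(Br)cc1` the ring hangs on the new alkene carbon C8. The one change therefore sits directly on a reacting atom, the carbon that loses its bond to N3.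

From these drawings the forecaster reasoned that C8 would turn from a tetrahedral carbon into a trigonal one in the transition state. It reasoned that the forming double bond would come into conjugation with the ring at that point. The forecaster argued that an isopropyl group would offer no such conjugation. The forecaster judged that the para bromine would damp the ring's help only slightly. The forecaster concluded that the 4-bromophenyl member would have the lower barrier, and it guessed a figure for the gap.

Here the level is ωB97M-V/def2-TZVP//B3LYP-D3(BJ)/def2-SVP in the gas phase, energies are told in electronic energy and a barrier is measured from the reactant at its lowest located minimum, save where something else is named. The blind forecast that the 4-bromophenyl member would have the lower barrier holds: the barrier in electronic energy above the reactant at its lowest located minimum at ωB97M-V/def2-TZVP//B3LYP-D3(BJ)/def2-SVP in the gas phase for the isopropyl member, 20.1 kcal/mol, is higher than that for the 4-bromophenyl member, 15.3 kcal/mol. Now the size of the gap: the blind forecast of 2.5 kcal/mol for the gap by which the 4-bromophenyl member would lie below the other, both barriers taken in electronic energy above the reactant at its lowest located minimum at ωB97M-V/def2-TZVP//B3LYP-D3(BJ)/def2-SVP in the gas phase, came out 2.3 kcal/mol too small. Member to member, the barrier in electronic energy above the reactant at its lowest located minimum at ωB97M-V/def2-TZVP//B3LYP-D3(BJ)/def2-SVP in the gas phase of the 4-bromophenyl member lies 4.8 kcal/mol below that of the isopropyl member.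

Now the transition states, one bond at a time. Charges are IAO charges and bond orders are Wiberg bond orders in the IAO basis, at B3LYP-D3(BJ)/def2-SVP. The bond to ask about at once is C8-N3, on the carbon carrying the changed group, and then C6-O4 at the other end of the chain. At the transition state of the 4-bromophenyl member, C8-N3 is further along than C6-O4. At the transition state of the isopropyl member, C6-O4 is less advanced than C8-N3. Where do the two members stand along the path? The transition state is early in both members. How far have the two bonds come on average? The mean share of their change in bond order that the two forming and breaking bonds have made at the transition state of the isopropyl member, 37%, is larger than that at the transition state of the 4-bromophenyl member, 25%. And how evenly do they change? The synchronicity at the transition state of the isopropyl member, 0.58, is larger than that at the transition state of the 4-bromophenyl member, 0.35. Where does each member end up? The reaction energy in electronic energy between the reactant and the product, each at its lowest located minimum at ωB97M-V/def2-TZVP//B3LYP-D3(BJ)/def2-SVP in the gas phase for the isopropyl member, -14.5 kcal/mol, and that for the 4-bromophenyl member, -14.3 kcal/mol, are about the same.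

Back to the transition states for the charges, with C8 and then C6. The charge on C8 at the transition state of the isopropyl member, -0.09 e, and that at the transition state of the 4-bromophenyl member, -0.11 e, are about the same. The charge on C6 at the transition state of the isopropyl member, -0.21 e, is more positive than that at the transition state of the 4-bromophenyl member, -0.24 e. Then N3, the atom that parts from C8 in both drawings. The charge on N3 at the transition state of the 4-bromophenyl member, 0.24 e, is more positive than that at the transition state of the isopropyl member, 0.19 e. Does the charge on N3 go along with the barrier in this pair?

In this pair the lower barrier in electronic energy above the reactant at its lowest located minimum at ωB97M-V/def2-TZVP//B3LYP-D3(BJ)/def2-SVP in the gas phase goes with the more positive charge on N3 at the transition state.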